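A: Both reactants are four-membered rings of three carbons and one sulfur, and both carry a methyl group on the saturated ring carbon. The 4-methoxyphenyl member is `COc1ccc([C:1]2=[CH:2][S:9][C@@H:5]2C)cc1>>COc1ccc(/[C:1]([CH:2]=[S:9])=[CH:5]\C)cc1`, and the acetoxy member is `CC(=O)O[C:1]1=[CH:2][S:9][C@H:5]1C>>CC(=O)O/[C:1]([CH:2]=[S:9])=[CH:5]\C`.

B: Read the bonds for me.

A: In each member the ring opens: S9-C5 breaks, C1-C5 rises to a double bond, S9-C2 rises to a double bond and C2-C1 drops to a single bond.

B: And the one thing that differs?

A: The group on C1, which is 4-methoxyphenyl in one member and acetoxy in the other. C1 is bonded to C5, so the group stands next to the breaking bond.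

B: So it stands on neither end of that bond?

A: Right, neither S9 nor C5 carries it.

B: Then two questions. How high is the barrier in each member, and what does each transition state show at S9-C5?

A: Take the energies. For all of them, the level is ωB97M-V/def2-TZVP//B3LYP-D3(BJ)/def2-SVP in the gas phase, the energies are given in electronic energy and a barrier is counted from the reactant at its lowest located minimum, unless something else is named. In the calculation, going from the 4-methoxyphenyl member to the acetoxy member raises the barrier in electronic energy above the reactant at its lowest located minimum at ωB97M-V/def2-TZVP//B3LYP-D3(BJ)/def2-SVP in the gas phase by 1.9 kcal/mol, from 27.7 kcal/mol to 29.6 kcal/mol.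

B: Now the transition states. S9-C5 is the bond next to the group, so I ask about it straight away. How long is it there, and how far has its bond order moved?

A: Bond orders are Wiberg bond orders in the IAO basis, at B3LYP-D3(BJ)/def2-SVP. On that footing, the two members are about the same in the S9-C5 distance and the share of its change in bond order that S9-C5 has made, all at the transition state.

B: Where does each saddle point stand along its path?

A: Computed, the transition state is central in both members.

B: Then the far end of the step, with the open chain formed. What separates the two members there?

A: For the products, the calculation has it that the reaction energy in electronic energy between the reactant and the product, each at its lowest located minimum at ωB97M-V/def2-TZVP//B3LYP-D3(BJ)/def2-SVP in the gas phase for the 4-methoxyphenyl member, -0.1 kcal/mol, is higher than that for the acetoxy member, -3.8 kcal/mol.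

B: And the barriers from the level of the geometries themselves?

A: There, the barrier in electronic energy above the reactant at its lowest located minimum at B3LYP-D3(BJ)/def2-SVP in the gas phase for the 4-methoxyphenyl member, 22.3 kcal/mol, and that for the acetoxy member, 23.0 kcal/mol, are about the same.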